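The bond to be made in `C[CH:5]([CH2:6][CH:4]=O)[CH2:3]N>>C[CH:5]=[CH2:6].N[CH2:3][CH:4]=O` is C3-C4, and the bonds to be broken are C5-C3 and C6-C4. A class means here the same pattern of bonds that form, break or change their order, between the same elements; its members are steps of two public data sets, computed anew.

What is the reactant? It is an open-chain aldehyde with an amino group on a branch, and it has no ring as drawn. The aldehyde carbon C4 bears one hydrogen and a double bond to oxygen, and its carbon neighbour is the methylene carbon C6. C6 is joined to C5, a carbon that bears one hydrogen and a methyl group. The third carbon on C5 is C3, a methylene carbon that carries the primary amino group.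

Which atoms take part? The four carbons C3, C4, C5 and C6 do. In the reactant, C3 and C4 are joined through a path of three bonds, running from C3 to C5, from C5 to C6 and from C6 to C4. The oxygen, the nitrogen and the methyl carbon stay outside the bonds that change. At the saddle point, the reacting atoms form a ring of four atoms.

What comes out? One molecule gives two. C5-C6 rises to a double bond, and this makes propene, in which C5 bears the methyl group and C6 is a terminal methylene carbon. The new bond C3-C4 makes aminoacetaldehyde, in which the aldehyde carbon C4 now has C3 as its carbon neighbour, with the amino group on C3.

The geometries come from B3LYP-D3(BJ)/def2-SVP; the barriers, electronic energies in the gas phase, count from the minimum at the reactant end of the path. +0.8 kcal/mol: by so much this step's barrier moves from M06-2X/def2-TZVP, 87.8 kcal/mol, to ωB97M-V/def2-TZVP, 88.6 kcal/mol. Among the 413 steps of its class computed alike the median move is +0.6 kcal/mol; between -0.9 kcal/mol and +1.7 kcal/mol lie eight of ten: this step lies inside that span. Add the class's median to a barrier at M06-2X/def2-TZVP: in eight of ten or more of these steps the sum lay within 1.5 kcal/mol of the barrier at ωB97M-V/def2-TZVP; on a next step of the class allow for as much. This step's own sum, 88.4 kcal/mol, misses its barrier at ωB97M-V/def2-TZVP by 0.2 kcal/mol: within the allowance; taken as it is, the barrier at M06-2X/def2-TZVP misses that at ωB97M-V/def2-TZVP by 0.8 kcal/mol; this step is itself among the 413 steps counted.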